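What happens in the step `C=N[C:8](=[C:1]=C)[CH2:3][C:2](C)=O>>C=N[C:8]([C:1](=C)[C:2](C)=O)=[CH2:3]`, how high is its barrier, and what does its transition state look like?

The forecaster could see the two structures, the bonds that change, the level and the medium; it could see no number from the calculation. The structures can be read as follows. In the reactant `C=[C:1]=[C:8]([CH2:3][C:2](C)=O)N=C`, the acetyl group is attached through its carbonyl carbon C2 to the methylene carbon C3. C3 is attached to C8, and C8 also carries the imine nitrogen. C8 is doubly bonded to C1, the central carbon of the allene, whose other end is a terminal methylene. In the product `C=N[C:8](=[CH2:3])[C:1](=C)[C:2](C)=O`, the acetyl group stands on C1, and C3 has become a terminal methylene on C8. C3 and C1 are both attached to C8, so the acetyl group travels between two atoms that share a neighbour. One bond forms and one breaks: C2-C1 is the new bond, and C2-C3 is lost. At the same centre, C8-C3 rises to a double bond and C8-C1 drops to a single bond. The imine and the carbonyl group appear unchanged on both sides.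

The forecaster reasoned that the imine nitrogen on C8 would donate into the C8-C1 double bond and that C1 would then accept the electrophilic carbon C2. The forecaster expected an acyl group to migrate readily. The forecaster judged that the loss of the C2-C3 sigma bond would count against these two aids. The product should gain from the conjugation of imine, diene and ketone. The forecaster concluded that the step would release energy. It guessed a single value for the barrier. The forecaster concluded that C2-C3 would be stretched at the transition state and that C2-C1 would be a little longer still. It pictured a central transition state.

The answer now passes to the calculation, beginning with the energies. What follows is electronic energy at M06-2X/def2-TZVP on geometries from B3LYP-D3(BJ)/def2-SVP in the gas phase wherever nothing else is named, with each barrier counted from the minimum at the reactant end of the path. Between the two structures the calculation places a reaction energy of -11.3 kcal/mol in electronic energy between the minima at the two ends of the path at M06-2X/def2-TZVP//B3LYP-D3(BJ)/def2-SVP in the gas phase. The climb from `C=C=C(CC(C)=O)N=C` to the saddle point is a barrier in electronic energy above the minimum at the reactant end of the path at M06-2X/def2-TZVP//B3LYP-D3(BJ)/def2-SVP in the gas phase that comes to 63.8 kcal/mol. The blind forecast of 33.0 kcal/mol for the barrier in electronic energy above the minimum at the reactant end of the path at M06-2X/def2-TZVP//B3LYP-D3(BJ)/def2-SVP in the gas phase lies 30.8 kcal/mol under the calculated value.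

The geometry is the next part of the answer, and the bond that is lost is the place to start. The calculation has C2-C3 measuring 1.54 Å at the reactant end of the path and C2-C3 measuring 1.73 Å at the transition state. The forecast of 1.98 Å for C2-C3 is 0.25 Å longer than the calculated value.

The new bond comes next. The optimised structures have C2-C1 measuring 1.51 Å at the product end of the path, set against C2-C1 measuring 1.73 Å at the transition state. The forecast of 2.15 Å for C2-C1 is 0.42 Å longer than the calculated value.

At the transition state the reacting atoms C2, C3, C8 and C1 form a ring of four atoms. The last part of the answer concerns the electrons in that ring. Bond orders are Wiberg bond orders in the IAO basis and charges are IAO charges, at B3LYP-D3(BJ)/def2-SVP. The migrating carbon C2 carries a charge of 0.39 e on C2 at the reactant end of the path and a charge of 0.34 e on C2 at the transition state. The atom it departs from, C3, carries a charge of -0.29 e on C3 at the reactant end of the path and a charge of -0.35 e on C3 at the transition state.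

The two bonds at the migrating carbon show a C2-C1 bond order of 0.67 and a C2-C3 bond order of 0.71. The two bonds at C8 show a C8-C3 bond order of 1.08 and a C8-C1 bond order of 1.18. Expressed as progress, C2-C1 stands at 68% of its change in bond order, and C2-C3 stands at 26% of its change in bond order. C2-C1 is further along than C2-C3 at the transition state. On average the two forming and breaking bonds stand at 47% of their change in bond order at the transition state. The step carries a synchronicity of 0.55 at the transition state. The path runs in one stage. On the position of the saddle point, the blind forecast that the transition state would be central holds: the saddle point is central.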